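Bonds first, in this step: `[CuH:4]<-1(<-[CH2:3]=[CH:1]1CN(c1ccccn1)OCc1ccc(cc1)OC)<-[C]1N(c2c(C)cc(C)cc2C)C=CN1c1c(C)cc(cc1C)C>>[Cu:4](<-[C]1N(C=CN1c1c(cc(cc1C)C)C)c1c(cc(C)cc1C)C)[CH2:3][CH2:1]CN(c1ncccc1)OCc1ccc(OC)cc1`. By the drawing, C1-H4 forms while Cu4-H4 and Cu4-C1 break. The drawing shows an insertion of an alkene into a copper-hydrogen bond that leaves copper on the end carbon. Arrows in the drawing mark ligand atoms that lend electrons to the metal, and neighbouring carbons with arrows are held side-on as one unit. The neural network potential OrbMol v2 yielded the energies and coordinates; the potential was trained to reproduce ωB97M-V/def2-TZVPD, and a small network, taught at that level on copper hydride insertions that leave copper on the inner carbon and on like steps at other metals, but on none that leave copper on the end carbon, corrected both geometries and energies.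

What sits on the metal? In the starting complex Cu4 carries a dimesityl imidazolylidene carbene. Its five-membered ring is bonded to Cu4 through the carbon between the ring nitrogens. Cu4 also holds H4 and the alkene carbons C1 and C3. C3 is the end carbon, with two hydrogens of its own. C1 carries the side chain, which ends in two aromatic rings, one with a ring nitrogen and one with a methoxy group. Which atoms move? H4 starts on Cu4 and ends on C1, and in the drawing of the end C3 is bonded to Cu4, with C1-C3 as a single bond. The carbene and the side chain come through the step with their own bonds unchanged.

Which carbon takes H4, and did the calculation settle that? The drawing fixed the direction of addition, the calculation did not choose it, and the direction that puts Cu4 on C1 is not part of this account. Which spin state applies? The complex was computed as a singlet at all three points. Was another part of the molecule tried against the hydride? No other reactive group of the molecule was tried. Does anything else from the cycle enter here? The other steps of the cycle were not calculated.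

Now the shape along the path. In the starting form Cu4-H4 is 1.58 Å, at the top of the barrier 1.62 Å. In the starting form Cu4-C1 is 2.05 Å, at the top of the barrier 2.04 Å. C1-C3 is 1.38 Å in the starting form and 1.45 Å at the top of the barrier. C1-H4 is 1.61 Å at the top of the barrier. What about lengths in the final form? Bond lengths at the end are not given, as too few were checked.

Gas-phase electronic energy is meant, measured from the starting form. The step carries an activation barrier of 16.5 kcal/mol. One starting conformer lies behind the barrier. Counted from the start, the final form is 18.6 kcal/mol lower. The same profile gives 35.1 kcal/mol for the reverse step. One caution for these notes: zero-point energy is missing from the electronic energies, and a hydrogen moves in this step.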